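The aryl ring with its semicarbazone arm, out to the bromophenyl end, stays untouched on both sides of this step. Here it is: `[Pd:4]([Br:2])([CH2:6][CH2:1]c1ccccc1/C=N/NC(=O)Nc1ccc(cc1)Br)<-[P:5](c1ccccc1-c1ccccc1)(C(C)(C)C)C(C)(C)C>>[PdH:4]<-1(<-[CH2:6]=[CH:1]1c1ccccc1/C=N/NC(=O)Nc1ccc(cc1)Br)([Br:2])<-[P:5](C(C)(C)C)(C(C)(C)C)c1c(-c2ccccc2)cccc1`. Nothing in the arm touches Pd4 at either end of the drawing. On the left, Pd4 holds the chain through the methylene C6, and C1, next along the chain, carries H1 and the aryl ring. What happens here is the loss of a beta hydrogen from a palladium alkyl to the metal. At the start Pd4 carries a biphenylyl di-tert-butylphosphine and bromide. The neural network potential OrbMol v2 gave both geometries and energies. As drawn, Pd4-H1 forms, and C1-H1 breaks; C1 joins Pd4 as part of the bound alkene. This is one step of the cycle, from a complex taken as formed. The drawing leaves a few things open, and I want them answered before I look at any energy. Does H1 already touch the metal before the step begins? It is not drawn, but at the start H1 and C1 are already held by Pd4, an agostic contact. Which ligands face each other across Pd4? At the start C6 stands across Pd4 from P5, at the end the former H1 from Br2, and no rearranged form was examined. Three points carry the story from here: the outset, the top and the finish. How far has H1 travelled from carbon to metal at the top? C1-H1 is 1.21 Å at the outset and 1.63 Å at the top. At the top Pd4-H1 is 1.54 Å, at the finish 1.51 Å. At the top the angle C1-H1-Pd4 is 91°, at the finish 75°. What happens to the grip of the metal on the chain? At the outset Pd4-C1 is 2.30 Å, at the top 2.27 Å. Pd4-C6 measures 2.14 Å at the top, against 2.01 Å at the outset and 2.33 Å at the finish. Is the alkene already forming at the top? C6-C1 runs from 1.48 Å at the outset to 1.40 Å at the top and to 1.36 Å at the finish. And what do the other ligands do meanwhile? Pd4-P5 runs from 2.43 Å at the outset to 2.35 Å at the top and to 2.29 Å at the finish. At the top Pd4-Br2 stands at 2.54 Å; it is 2.48 Å at the outset and 2.58 Å at the finish. Now for the energies. OrbMol v2 aims to copy ωB97M-V/def2-TZVPD, and a small network taught at that level on like steps corrected the electronic energies. One note to carry along: electronic energies include no zero-point energy, while a hydrogen moves in this step. Counting starts at the starting minimum, in gas-phase electronic energy, except where stated. The step faces a 1.6 kcal/mol barrier in electronic energy. The path began from a single initial conformer. The same climb carries an activation barrier of 1.0 kcal/mol in free energy (298 K, one atmosphere, low modes after Grimme). The correction enters the electronic energy only, and the thermal terms are the potential's own. Counted from the start, the final form is 1.1 kcal/mol lower in electronic energy. The free energy of the step at 298 K comes to -0.7 kcal/mol. One barrier of the step, forward or back, lies near the method's error.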